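`FC(F)(F)[C:5]#[N+:7][N-:4]c1ccccc1.C[CH:6]=[O:2]`

What does one methyl group on the carbonyl carbon C6 change in the closure of this ring?

Both members start from `FC(F)(F)[C:5]#[N+:7][N-:4]c1ccccc1`. This molecule has a trifluoromethyl group on C5 and a phenyl group on N4. A triple bond is drawn between C5 and N7, with a positive formal charge on N7 and a negative one on N4. The carbonyl partner is `C[CH:6]=[O:2]` in the methyl member and `[CH2:6]=[O:2]` in the hydrogen member. The methyl member is drawn as `FC(F)(F)[C:5]#[N+:7][N-:4]c1ccccc1.C[CH:6]=[O:2]>>C[C@@H:6]1[N:4](c2ccccc2)[N:7]=[C:5](C(F)(F)F)[O:2]1`, the hydrogen member as `FC(F)(F)[C:5]#[N+:7][N-:4]c1ccccc1.[CH2:6]=[O:2]>>FC(F)(F)[C:5]1=[N:7][N:4](c2ccccc2)[CH2:6][O:2]1`.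

Which bonds change, and where does the varied group sit relative to them? Two bonds form in each member: C5-O2 and N4-C6. O2-C6 drops to a single bond, and C5, N7, N4, C6 and O2 end up in a ring of five atoms. The varied group stands on C6, an atom of the new bond N4-C6. C5-O2 forms at O2, the neighbour of C6. Several things are open. What happens to the barrier? What charges appear on C6 and N4? How do the two new bonds stand? Where does each step end?

The barrier comes first. Energies are given in electronic energy at ωB97M-V/def2-TZVP//B3LYP-D3(BJ)/def2-SVP in the gas phase, unless something else is named, and a barrier is counted from the separated molecules. In the calculation, going from the hydrogen member to the methyl member raises the barrier in electronic energy above the separated molecules at ωB97M-V/def2-TZVP//B3LYP-D3(BJ)/def2-SVP in the gas phase by 1.4 kcal/mol, from 5.9 kcal/mol to 7.3 kcal/mol.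

What do the two transition states look like? In each member the reacting atoms form a ring of five atoms. Charges are IAO charges and bond orders are Wiberg bond orders in the IAO basis, at B3LYP-D3(BJ)/def2-SVP. As for the position on the path, the transition state is early in both members.

What happens at the carbon that carries the change? The bond to ask about is N4-C6, and its carbon end comes up for inspection. Here the charge on C6 at the transition state of the hydrogen member, 0.10 e, is more negative than that at the transition state of the methyl member, 0.25 e. At the nitrogen end of the same bond, the charge on N4 at the transition state of the methyl member, -0.19 e, is more negative than that at the transition state of the hydrogen member, -0.16 e.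

How do the two new bonds stand in the methyl member? The computed structure answers directly: at the transition state of the methyl member, C5-O2 and N4-C6 are about equally far along.

And the atoms of C5-O2, along with the overall progress of the ring closure? Across the pair, the two members are about the same in the mean share of their change in bond order that the two forming bonds have made, the charge on C5, the charge on O2 and the synchronicity, all at the transition state.

Where does each step end? Each product has a double bond drawn between C5 and N7 and a single bond between N7 and N4. C6 is a ring methylene in the hydrogen member and carries the methyl group in the methyl member. For these two ends, the reaction energy in electronic energy between the separate, relaxed molecules of the two sides at ωB97M-V/def2-TZVP//B3LYP-D3(BJ)/def2-SVP in the gas phase for the hydrogen member, -60.9 kcal/mol, is lower than that for the methyl member, -57.8 kcal/mol.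

And how do the barriers read with the method that produced the geometries? In the calculation, the barrier in electronic energy above the separated molecules at B3LYP-D3(BJ)/def2-SVP in the gas phase for the hydrogen member, 2.7 kcal/mol, and that for the methyl member, 3.5 kcal/mol, are about the same.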